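What did the forecaster have to go on? Two drawn molecules, `[H]/[N:6]=N/N` and `CC[NH:9][OH:5]`, the two drawn products, `CC[N-]NN=[NH2+]` and `O`, and the list of bonds that change. It had no geometry of the saddle point and no energy.

The drawing settles the bookkeeping. N9-N6 forms and O5-H9 forms. N9-H9 breaks and N9-O5 breaks. Every one of these bonds but O5-H9 touches N9, and the oxygen leaves with H9 as water.

From there the forecaster reasoned toward a height. It reasoned that the shift of a hydrogen between two neighbouring atoms across a breaking bond should be costly. It thought that substitution at nitrogen with a hydroxyl leaving group would be costly too, so the barrier should be high. The forecaster pictured the charge-separated product as poorly stabilised without a surrounding medium, so the transition state should be late. At such a saddle point it expected N9-O5 to be largely broken and strongly stretched. It expected O5-H9 to be close to the length of a finished hydroxyl bond.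

What has to be known before any of this can be weighed? The names of the two molecules come at the start: partner A is `[H]/[N:6]=N/N`, which bears N6, and partner B is `CC[NH:9][OH:5]`, which bears H9, O5 and N9.

Then the geometry. How long is the nitrogen-oxygen bond where the energy peaks? The optimised path has N9-O5 measuring 1.43 Å at the reactant end of the path, and the saddle point has N9-O5 measuring 2.11 Å at the transition state. On this stretch, the forecast of 2.05 Å for N9-O5 was 0.06 Å too short, which counts as a hit.

Where is the hydrogen at that moment? The saddle point shows O5-H9 measuring 1.50 Å, against O5-H9 measuring 0.99 Å at the product end of the path. The blind forecast of 1.15 Å for O5-H9 at the transition state was 0.35 Å too short. The bond that H9 leaves can be asked the same thing: the calculation finds N9-H9 measuring 1.03 Å at the reactant end of the path and N9-H9 measuring 1.07 Å at the transition state.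

Lengths alone do not say how far a bond has come, and a scale is needed: charges are IAO charges and bond orders are Wiberg bond orders in the IAO basis, at B3LYP-D3(BJ)/def2-SVP. On that scale N9-O5 stands at 56% of its change in bond order at the transition state, and O5-H9 stands at 23% of its change in bond order. For the other two, N9-N6 stands at 36% of its change in bond order, and N9-H9 stands at 19% of its change in bond order. Over the whole set, on average the four forming and breaking bonds stand at 33% of their change in bond order. As to the position of the saddle point, the blind forecast that the transition state would be late does not hold: the transition state is early.

What does it cost to get there? A convention comes in front of any energy: unless something else is named, an energy here is an electronic energy at ωB97M-V/def2-TZVP on geometries from B3LYP-D3(BJ)/def2-SVP in the gas phase, and a barrier is counted from the separated molecules. Which molecule pays for being bent out of shape? In the calculation, the electronic distortion energy of partner A at B3LYP-D3(BJ)/def2-SVP in the gas phase, 2.2 kcal/mol, is smaller than that of partner B, 62.5 kcal/mol. The climb itself comes out as a barrier of 57.9 kcal/mol in electronic energy above the separated molecules at ωB97M-V/def2-TZVP//B3LYP-D3(BJ)/def2-SVP in the gas phase. Set against that height, the blind forecast of 52.0 kcal/mol for the barrier in electronic energy above the separated molecules at ωB97M-V/def2-TZVP//B3LYP-D3(BJ)/def2-SVP in the gas phase was 5.9 kcal/mol too low.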